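Let us put the step on the board: `[CH:6]#[C:4]COc1c(OC)cc(/C=C/C(/C=C/c2ccc(cc2)OC)=O)cc1.c1c(ccc([N:5]=[N+:7]=[N-:9])c1)OC>>COc1cc(ccc1OC[c:4]1[cH:6][n:5](-c2ccc(cc2)OC)[n:7][n:9]1)/C=C/C(=O)/C=C/c1ccc(cc1)OC`. On the alkyne, C6 is the terminal carbon and carries its hydrogen, while C4 carries a methylene group. The ether oxygen on that methylene joins an aryl ring bearing a methoxy group, and the dienone chain is attached to that ring. On the azide, N5 carries the para-methoxyphenyl ring, N7 is the central nitrogen and N9 is the terminal one. The drawing shows a cycloaddition of an azide to a terminal alkyne that gives the 1,4-triazole. We draw two new bonds, C6-N5 and C4-N9, and in the product C4, C6, N5, N7 and N9 sit in one ring.

What should we look for before any number? The forecaster was given the structures, the bonds that change, the method and what was asked, and no number. The forecaster reasoned that the dienone and its far-off aryl rings would hardly affect the reaction. The alkyne should behave like a simple propargyl ether with a mild inductive pull from the oxygen. The para-methoxy group on the azide should bring no special acceleration. Bending both partners away from linearity should be the main cost, and early bonding should repay part of it. The forecaster inferred a single figure for the barrier from these costs. The forecaster thought that N9 would carry much of the reactive electron density and would approach C4 closely. It reasoned that N5 would resist pyramidalising and would lose conjugation with its aryl ring. C6-N5 should therefore be the longer of the two forming bonds at the saddle point. The source of both energies and geometries is a neural network potential named OrbMol v2. The potential approximates ωB97M-V/def2-TZVPD. Geometries and energies both carry a correction from a small network taught on similar steps at the potential's target DFT level.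

We go to the saddle point. C6-N5 in the transition structure, 2.14 Å, and C4-N9, 2.15 Å, are about the same. The blind guess of 2.21 Å for C6-N5 at the transition state ended up 0.07 Å too long. On the bond to the terminal nitrogen, the forecast of 2.10 Å for C4-N9 was 0.05 Å too short.

Now the bonding there: GFN2-xTB gave both the charges and the Wiberg bond orders. How far have the bonds changed? The two forming bonds show a bond order of 0.24 for C6-N5 at the transition state and a bond order of 0.26 for C4-N9. Within the alkyne the calculation yields a bond order of 2.59 for C6-C4. Within the azide we read a bond order of 1.45 for N5-N7 and a bond order of 2.08 for N7-N9. Which partner gives charge? The substrate has given up electron density at the transition state, and the anisyl azide has taken up electron density at the transition state.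

Now the height of the step. Gas-phase electronic energy is meant, counted from the separate molecules. For this step the calculation shows an activation barrier of 18.0 kcal/mol. The blind forecast of 20.0 kcal/mol for the barrier came out 2.0 kcal/mol too high. A single initial conformer stands behind the barrier.

What of the product? The new ring bonds show C6-N5 of length 1.35 Å at the path's product end and C4-N9 measuring 1.36 Å at the path's end. For the whole step we write down a reaction energy that comes to -75.0 kcal/mol, between the isolated, relaxed molecules of both sides.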